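Notes to self on what "the barrier" means for one saddle point.

In `C[C:5](C)=[CH:6]Br`, C5 carries two methyl groups and C6 carries a bromine and a hydrogen. In `C[C:3](=[O:8])[O:10][OH:7]`, O7 carries H7 and sits on O10, and O10 sits on C3, which also has a methyl group and a double bond to O8. The step as drawn: `C[C:5](C)=[CH:6]Br.C[C:3](=[O:8])[O:10][OH:7]>>C[C:5]1(C)[C@@H:6](Br)[O:7]1.C[C:3]([OH:8])=[O:10]`. The step drawn here, read from left to right, is an epoxidation of an alkene by a peracid (the Prilezhaev reaction).

Reading the two sides, C5-O7, C6-O7 and H7-O8 form, while O7-H7 and O7-O10 break. C5-C6 drops to a single bond, C3-O8 drops to a single bond and O10-C3 rises to a double bond. The product `CC1(C)O[C@@H]1Br` has a three-membered ring, and the other product is `CC(=O)O`.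

How high should the climb be from the structures alone? The forecaster reasoned that the two methyl groups on C5 would raise the occupied pi orbital of the alkene and speed the electrophilic attack. It reasoned that the inductive pull of the bromine on C6 would cancel much of that, so a halogen penalty should stay on the barrier. The forecaster argued that the step would trade a weak oxygen-oxygen bond, a carbon-carbon pi bond and the peracid's oxygen-hydrogen bond for two strong carbon-oxygen bonds and a strong oxygen-hydrogen bond. It expected a strongly exothermic step, and it thought the bromine and the new ring would trim the value.

Unless the sentence names something else, read every energy as electronic energy at ωB97M-V/def2-TZVP on geometries from B3LYP-D3(BJ)/def2-SVP in the gas phase and every barrier as measured from the separated molecules. For this step the calculation gives a barrier that comes to 24.9 kcal/mol in electronic energy above the separated molecules at ωB97M-V/def2-TZVP//B3LYP-D3(BJ)/def2-SVP in the gas phase. The blind forecast of 18.0 kcal/mol for the barrier in electronic energy above the separated molecules at ωB97M-V/def2-TZVP//B3LYP-D3(BJ)/def2-SVP in the gas phase came out 6.9 kcal/mol too low.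

Now the starting point of the count. The two partners also form a complex, the minimum at the reactant end of the path. The same saddle point then shows a barrier that comes to 29.6 kcal/mol in electronic energy above the complex of the two partners at ωB97M-V/def2-TZVP//B3LYP-D3(BJ)/def2-SVP in the gas phase. The gap between the two zeros has a number of its own. Counted from the complex of the two partners the barrier in electronic energy at B3LYP-D3(BJ)/def2-SVP in the gas phase is 6.9 kcal/mol higher than counted from the separated molecules. The depth of the complex is no sharp number here: in a double-zeta basis close partners borrow each other's basis functions, and that lowers both the complex and the transition state by a few kcal/mol against the separated molecules.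

On to the level of theory, with the structures held fixed. One set of structures, the saddle point and the minima on both sides as optimised at B3LYP-D3(BJ)/def2-SVP, gives a barrier in electronic energy above the separated molecules in the gas phase of 12.8 kcal/mol at B3LYP-D3(BJ)/def2-SVP, 17.3 kcal/mol at B3LYP/6-31G(d), 12.1 kcal/mol at B3LYP-D3(BJ)/6-31G(d), 27.2 kcal/mol at M06-2X/6-31G(d) and 24.9 kcal/mol at ωB97M-V/def2-TZVP. Three shifts are worth keeping. With B3LYP-D3(BJ)/def2-SVP as the reference, B3LYP/6-31G(d)//B3LYP-D3(BJ)/def2-SVP gives a barrier, counted from the separated molecules, that is 4.5 kcal/mol higher, in electronic energy in the gas phase. Next, with B3LYP-D3(BJ)/def2-SVP as the reference, B3LYP-D3(BJ)/6-31G(d)//B3LYP-D3(BJ)/def2-SVP moves the barrier, counted from the separated molecules, by no more than 0.7 kcal/mol, in electronic energy in the gas phase: the two values count as about the same. Lastly, with B3LYP-D3(BJ)/def2-SVP as the reference, M06-2X/6-31G(d)//B3LYP-D3(BJ)/def2-SVP gives a barrier, counted from the separated molecules, that is 14.4 kcal/mol higher, in electronic energy in the gas phase.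

Where does the step lead? The path closes with a -56.3 kcal/mol reaction energy in electronic energy between the minima at the two ends of the path at ωB97M-V/def2-TZVP//B3LYP-D3(BJ)/def2-SVP in the gas phase. Those minima also show a -56.2 kcal/mol reaction energy in electronic energy between the minima at the two ends of the path at B3LYP-D3(BJ)/def2-SVP in the gas phase. The two sides give a -52.2 kcal/mol reaction energy in electronic energy between the separate, relaxed molecules of the two sides at ωB97M-V/def2-TZVP//B3LYP-D3(BJ)/def2-SVP in the gas phase. The blind forecast of -50.0 kcal/mol for the reaction energy in electronic energy between the separate, relaxed molecules of the two sides at ωB97M-V/def2-TZVP//B3LYP-D3(BJ)/def2-SVP in the gas phase came out 2.2 kcal/mol too high.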